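At the reactant end of the path stand two partners, joined by no bond: `CC(=O)/[CH:4]=[N+:1](/C)[O-:2].COC[N:9]=[CH2:6]>>COC[N:9]1[C@H:4](C(C)=O)[N:1](C)[O:2][CH2:6]1`. In the left partner, C4 bears a hydrogen and an acetyl group and is double-bonded to N1; N1 carries a methyl group and O2, with a formal positive charge on N1 and a formal negative charge on O2. In the right partner, N9 carries the methoxymethyl group and is double-bonded to C6, a methylene end. As drawn, from left to right, this step is a 1,3-dipolar cycloaddition of a nitrone to an imine. Comparing the two sides of the drawing, two bonds form, C4-N9 and O2-C6. C4-N1 drops to a single bond, and N9-C6 drops to a single bond. The drawn product is a ring of five atoms, N9, C4, N1, O2 and C6, in which neither N1 nor O2 bears a formal charge. On that ring, C4 keeps the acetyl group, N1 keeps its methyl group and N9 keeps the methoxymethyl group, so all three stand as substituents. C6 is now a ring methylene between O2 and N9, and C4 is a stereocentre. The drawing gives neither the energy of the way between these two ends nor the place of its summit.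

Energies are given in electronic energy at B3LYP-D3(BJ)/def2-SVP in the gas phase, unless something else is named, and a barrier is counted from the complex of the two partners. By bond order is meant the Wiberg bond order in the IAO basis, by charge the IAO charge. The atom pairs to look at in the calculation are C4 with N9 and O2 with C6: 2% into the stretch of the path in which the bonds change, the electronic energy at B3LYP-D3(BJ)/def2-SVP in the gas phase stands at 6.6 kcal/mol above the complex of the two partners; C4-N9 is 2.71 Å long (bond order 0.04), O2-C6 is 2.45 Å long (0.08).

Where does the transition state lie? The transition state comes at 55% of the stretch of the path in which the bonds change. How far have the two forming bonds changed there? The two forming bonds have made 45% of their change in bond order at the transition state, on average: by that measure (under 40% early, over 60% late) it is central; where it lies on the way, in per cent of the stretch, is another measure. How high does the transition state stand? The calculation gives a barrier of 21.2 kcal/mol in electronic energy above the complex of the two partners at B3LYP-D3(BJ)/def2-SVP in the gas phase. Beside it stands a barrier of 21.7 kcal/mol in electronic energy above the complex of the two partners at ωB97M-V/def2-TZVP//B3LYP-D3(BJ)/def2-SVP in the gas phase. The transition state is exo, with the acetyl carbonyl group s-trans to the reacting C4-N1 double bond, and its reacting atoms form a ring of five atoms. The path runs in one stage.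

Then the atoms to look at are again C4, N9, O2 and C6: 74% into the stretch of the path in which the bonds change, the electronic energy at B3LYP-D3(BJ)/def2-SVP in the gas phase stands at 14.9 kcal/mol above the complex of the two partners; C4-N9 is 1.92 Å long (bond order 0.62), O2-C6 is 1.69 Å long (0.73). The point at 74% of that stretch is not the path's end: its energy stands 26.1 kcal/mol above the minimum at the product end of the path. The step has a reaction energy in electronic energy between the minima at the two ends of the path at B3LYP-D3(BJ)/def2-SVP in the gas phase that comes to -11.2 kcal/mol.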